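Exam question: for the step `Br[c:9]1[cH:7][cH:8]o[cH:1]1.CCC(=O)/[CH:6]=[CH:2]\C>>CCC(=O)[C@@H:6]1[C@H:8]2O[C@H:1]([C:9](Br)=[CH:7]2)[C@@H:2]1C`, what happens to the barrier at each of four levels of theory, and how high does it stand at each?

At the saddle point the reacting atoms form a ring of six atoms: C8, C6, C2, C1, C9 and C7. The molecule `Br[c:9]1[cH:7][cH:8]o[cH:1]1` supplies C1, C9, C7 and C8; bromine sits on C9, and the ring oxygen links C1 and C8. The molecule `C/[CH:2]=[CH:6]\C(=O)CC` supplies C6, which carries the propanoyl group, and C2, which carries the methyl group. Two bonds form, C8-C6 and C1-C2. C6-C2, C8-C7 and C9-C1 each drop to a single bond, and C7-C9 rises to a double bond. In the product `CCC(=O)[C@H:6]1[C@@H:2](C)[C@@H:1]2O[C@H:8]1[CH:7]=[C:9]2Br` the oxygen bridges C1 and C8, and bromine stays on C9. The step drawn here, read from left to right, is a Diels-Alder reaction. The saddle point has the endo shape, and in it the propanoyl carbonyl group is s-cis to the reacting C6-C2 double bond.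

The saddle point and the minima on both sides were optimised at B3LYP-D3(BJ)/def2-SVP, and each other level is a single point on those geometries. What does each of the three single points do to the barrier? And what height results at each level? Unless the sentence names something else, read every energy as electronic energy at B3LYP-D3(BJ)/def2-SVP in the gas phase and every barrier as measured from the separated molecules.

Take the level that keeps the basis set of the geometry's own level. Set against B3LYP-D3(BJ)/def2-SVP, ωB97X-D/def2-SVP//B3LYP-D3(BJ)/def2-SVP raises the barrier, counted from the separated molecules, by 2.8 kcal/mol; both barriers are in electronic energy in the gas phase. The next level keeps that functional and changes the basis set. Set against B3LYP-D3(BJ)/def2-SVP, ωB97X-D/def2-TZVP//B3LYP-D3(BJ)/def2-SVP raises the barrier, counted from the separated molecules, by 6.2 kcal/mol; both barriers are in electronic energy in the gas phase. The remaining level brings a different functional with that same basis set. Set against B3LYP-D3(BJ)/def2-SVP, M06-2X/def2-TZVP//B3LYP-D3(BJ)/def2-SVP raises the barrier, counted from the separated molecules, by 4.1 kcal/mol; both barriers are in electronic energy in the gas phase.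

Now the heights, in the same order. The comparison starts from a 14.9 kcal/mol barrier in electronic energy above the separated molecules at B3LYP-D3(BJ)/def2-SVP in the gas phase. The opening single point gives a 17.7 kcal/mol barrier in electronic energy above the separated molecules at ωB97X-D/def2-SVP//B3LYP-D3(BJ)/def2-SVP in the gas phase. The second one gives a 21.1 kcal/mol barrier in electronic energy above the separated molecules at ωB97X-D/def2-TZVP//B3LYP-D3(BJ)/def2-SVP in the gas phase. The third one gives a 19.0 kcal/mol barrier in electronic energy above the separated molecules at M06-2X/def2-TZVP//B3LYP-D3(BJ)/def2-SVP in the gas phase.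

What about the two ends of the step, the starting molecules and the bridged product? The geometry's own level gives a reaction energy that comes to -10.2 kcal/mol in electronic energy between the separate, relaxed molecules of the two sides at B3LYP-D3(BJ)/def2-SVP in the gas phase. In the same order as before, the calculation next has a reaction energy that comes to -16.2 kcal/mol in electronic energy between the separate, relaxed molecules of the two sides at ωB97X-D/def2-SVP//B3LYP-D3(BJ)/def2-SVP in the gas phase. Then comes a reaction energy that comes to -12.4 kcal/mol in electronic energy between the separate, relaxed molecules of the two sides at ωB97X-D/def2-TZVP//B3LYP-D3(BJ)/def2-SVP in the gas phase. The list closes with a reaction energy that comes to -11.8 kcal/mol in electronic energy between the separate, relaxed molecules of the two sides at M06-2X/def2-TZVP//B3LYP-D3(BJ)/def2-SVP in the gas phase.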